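`COc1cccc([C-:3]([CH:5]=[CH2:4])[N+:9](C)=[CH2:1])c1>>COc1cccc([C:3]2=[CH:5][CH2:4][CH2:1][N:9]2C)c1`

`C[Si](C)(C)[C-:3]([CH:5]=[CH2:4])[N+:9](C)=[CH2:1]>>C[Si](C)(C)[C:3]1=[CH:5][CH2:4][CH2:1][N:9]1C`

Each of the two reactions drawn here, read from left to right, is a 1,5-electrocyclisation of a C-vinyl azomethine ylide.

In the 3-methoxyphenyl member and the trimethylsilyl member alike, the reacting atoms are the same five, in a row: C1, N9, C3, C5 and C4. In each reactant, N9 carries a methyl group and a formal positive charge and is double-bonded to C1, a methylene end. N9 is also bonded to C3, which carries the formal negative charge. C3 is bonded to C5, and C5 is double-bonded to C4, the methylene end of a vinyl group. The two ends of this chain join: C1-C4 forms, and it is the one new bond. No bond breaks. In the same step, N9-C1 drops to a single bond, C5-C4 drops to a single bond and C3-C5 rises to a double bond. The one group that is changed sits on C3. In the 3-methoxyphenyl member it is an aryl ring, bonded through a ring carbon, with the methoxy group meta to that carbon. In the trimethylsilyl member it is bonded through silicon. C3 stands at neither end of the new bond: it lies two bonds from C4 through C5 and two bonds from C1 through N9. Each product is a neutral five-membered ring of N9, C3, C5, C4 and C1, with the methyl group on N9 and the changed group on C3.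

For either member a barrier is the height above the reactant at its lowest located minimum; at 1.0 kcal/mol or less a gap counts as too close to call; the barriers are given in electronic energy, all of them at B3LYP-D3(BJ)/def2-SVP; the energies in both media rest on the geometries optimised in the gas phase.

The barriers in the gas phase are 10.7 kcal/mol for the 3-methoxyphenyl member and 9.2 kcal/mol for the trimethylsilyl member; the trimethylsilyl member's is the lower by 1.5 kcal/mol.

In a conductor-like polarizable continuum model of toluene one finds a barrier of 10.6 kcal/mol for the 3-methoxyphenyl member and of 9.6 kcal/mol for the trimethylsilyl member: 1.0 kcal/mol apart, and so too close to call.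

From the gas phase to the conductor-like model of toluene the 3-methoxyphenyl member's barrier moves by -0.1 kcal/mol and the trimethylsilyl member's by +0.4 kcal/mol; with its sign, as the trimethylsilyl member's barrier less the 3-methoxyphenyl member's, the gap reads -1.5 kcal/mol and then -1.0 kcal/mol: a move of 0.5 kcal/mol.

Over 141 counted pairs, made of 99 reactions of this class, by size, the median move is 0.2 kcal/mol for a barrier and 0.2 kcal/mol for a gap, and eight gaps of ten move by 0.5 kcal/mol or less; where the gap is called in the gas phase, in 72 pairs, the order holds in the conductor-like model of toluene in 62, turns in none and is too close to call in 10; this pair is among those counted.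

If a further pair of this class is in question, carry the gap over from the gas phase to the conductor-like model of toluene unchanged and allow 0.5 kcal/mol, which covers eight cases of ten; a barrier by itself moves by 0.2 kcal/mol in the median, no further than a gap (0.2 kcal/mol); these numbers leave aside how near the continuum model comes to the truth.

With 0.5 kcal/mol, the move of this pair's gap lies within the allowance of 0.5 kcal/mol; the trimethylsilyl member has the lower barrier in the gas phase; in the conductor-like model of toluene the two are too close to call.

How often such an estimate holds was counted on some computed cases of the class; for further cases it may hold less often.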